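`C[C:5](=[CH2:4])[C:8](C)(C)[CH:2](N)[CH2:6]O`

The ring of atoms in which the bonds change, at the saddle point of this step, has six members: C4, C5, C8, C2, C6 and H6. As drawn, the reaction is `C[C:5](=[CH2:4])[C:8](C)(C)[CH:2](N)[CH2:6]O>>C[C:5]([CH3:4])=[C:8](C)C.N/[CH:2]=[CH:6]\O`. In this step a carbon-hydrogen bond forms, a carbon-carbon bond breaks, a carbon-hydrogen bond breaks, two carbon-carbon single bonds become double bonds and a carbon-carbon double bond becomes a single bond; the steps of its class, steps that start from one molecule, taken from two public data sets and computed anew, all share this pattern of bonds between the same elements. For the class it counts which bonds change and which of them share an atom, nothing else in the molecule; no member has more than 10 non-hydrogen atoms.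

The reactant is one open-chain amino alcohol, `[CH2:4]=[C:5](C)[C:8](C)(C)[CH:2](N)[CH2:6]O`. Its alcohol carbon C6 carries the hydroxyl group, H6 and one further hydrogen, and it is joined to C2. C2 carries the amino group and one hydrogen, and it is bonded to C8. C8 is a quaternary carbon with two methyl groups, and its fourth bond goes to C5. C5 carries a methyl group and is doubly bonded to C4, a terminal methylene carbon.

H6 changes partner here: the C4-H6 bond forms and the H6-C6 bond breaks. The C8-C2 bond breaks too, and that cuts the chain in two between the quaternary carbon and the carbon bearing the amino group. C6-C2 rises to a double bond, C8-C5 rises to a double bond, and C4-C5 drops to a single bond.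

Two molecules stand on the product side. One is the tetrasubstituted alkene `C[C:5]([CH3:4])=[C:8](C)C`, with its new double bond between C8 and C5 and with C4 now a methyl group on C5. The other is the enol `N/[CH:2]=[CH:6]\O`, whose new double bond joins C2, bearing the amino group and one hydrogen, to C6, bearing the hydroxyl group and one hydrogen, with the amino and hydroxyl groups drawn cis.

In this class one molecule passes through the saddle point; its barriers here are measured from the minimum at the reactant end of the path, at B3LYP-D3(BJ)/def2-SVP, on that level's own geometries and harmonic frequencies, the gas ideal at 1 atm, 298.15 K. A Gibbs free energy of activation adds to the electronic barrier the changes in zero-point energy, thermal enthalpy and, times minus the temperature, entropy. In free energy the barrier of this step reads 39.7 kcal/mol, in electronic energy 46.8 kcal/mol: they differ by the correction, -7.1 kcal/mol. The entropy term alone comes to -1.5 kcal/mol: a single molecule keeps its translation and nearly all its rotation on the way to the saddle point. 41 of this class's steps give a median correction of -3.9 kcal/mol; their middle four fifths span -5.4 kcal/mol to -2.7 kcal/mol; the step told here lies under that range. A margin of 1.5 kcal/mol around the electronic barrier less 3.9 kcal/mol took in at least four in five of these steps: keep it for a further step. What the median correction gives here, 42.9 kcal/mol, misses the computed 39.7 kcal/mol by 3.2 kcal/mol: outside the margin. On the same geometries the more reliable ωB97M-V/def2-TZVP gives this step an electronic barrier of 56.2 kcal/mol.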